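`CO[C:9]1=[CH:11][C@@H:8]2[C:7](=O)[O:6][C@H:2]1[C:1](OC)=[C:3]2C>>CO[c:9]1[cH:11][cH:8][c:3](C)[c:1](OC)[cH:2]1.O=[C:7]=[O:6]`

`CO[C:9]1=[CH:11][C@H:8]2[C:7](=O)[O:6][C@@H:2]1[C:1](Br)=[C:3]2C>>CO[c:9]1[cH:11][cH:8][c:3](C)[c:1](Br)[cH:2]1.O=[C:7]=[O:6]`

Taken from left to right as drawn, the one reaction is a retro-Diels-Alder loss of carbon dioxide from the bicyclic adduct of a 2-pyrone and an alkyne and so is the other.

Same in both: a ring of six carbons, C1, C2, C9, C11, C8 and C3 in that order, spanned across C2 and C8 by a two-atom bridge, with O6 on C2 and the carbonyl carbon C7 on C8. The left-hand side is this one bicyclic molecule, with ring double bonds C9-C11 and C1-C3, a methoxy group on C9 and a methyl group on C3. The right-hand side is two molecules: carbon dioxide, made of C7, O6 and the carbonyl oxygen, and a substituted benzene ring built from the six ring carbons. Two bonds break, C8-C7 and C2-O6, and these are the two links between bridge and ring. No bond joins a pair of atoms that were unconnected on the left. C7-O6 rises to a double bond.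

The changed group: a methoxy group on C1 in the methoxy member, a bromine atom on C1 in the bromo member. On the left, C1 is one end of the double bond C1-C3 and is bonded to C2, so the group stands next to an atom whose bond breaks. C8 lies two bonds from C1, through C3. On the right, the group is on the benzene ring, between C2 and C3.

The structures of reactants and products were optimised once, at B3LYP-D3(BJ)/def2-SVP, and their harmonic frequencies come from that level too; lower means more negative or less positive, and a lower member is named only where the two differ by more than 1.0 kcal/mol; the four reaction energies are computed at B3LYP-D3(BJ)/def2-SVP for the gas phase; a reaction energy is, for both members, the difference between the separate, relaxed molecules of the two sides, left-hand side subtracted from right-hand side; a molecule's zero-point-corrected energy takes in, beside the electronic energy, the energy that its harmonic vibrations keep at absolute zero.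

In electronic energy the reaction energy of the methoxy member is -48.5 kcal/mol and that of the bromo member -44.3 kcal/mol: a difference of 4.2 kcal/mol, and the methoxy member lies lower.

For the reaction energy in the zero-point-corrected energy the calculation returns -50.6 kcal/mol for the methoxy member and -46.7 kcal/mol for the bromo member: the methoxy member is lower in reaction energy by 3.9 kcal/mol.

Subtracting the methoxy member's reaction energy from the bromo member's gives the energy of a formal exchange: the bromo member's reaction forwards, the methoxy member's backwards.

The step from electronic energy to the zero-point-corrected energy changes the reaction energy of the methoxy member by -2.1 kcal/mol and that of the bromo member by -2.4 kcal/mol; the difference reads +4.2 kcal/mol in electronic energy and +3.9 kcal/mol in the zero-point-corrected energy and so changes by 0.3 kcal/mol.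

In this class, where 326 pairs of 245 reactions are counted, by size, reaction energies shift by 1.8 kcal/mol in the median and differences change by 0.1 kcal/mol; eight in ten differences change by no more than 0.2 kcal/mol; 247 pairs can be ranked in electronic energy, and in the zero-point-corrected energy the ranking is unchanged in 240, reversed in none and lost, as too close, in 7; this pair is part of that count.

On a further pair from this class, carry the difference in electronic energy over unchanged; eight times out of ten the difference in the zero-point-corrected energy lies within 0.2 kcal/mol of that; the ranking is kept in 240 of 247 ranked pairs; the 0.1 kcal/mol of a difference compares with 1.8 kcal/mol for a reaction energy on its own: at least double; whether the harmonic treatment is right in itself, these counts do not say.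

Carried over unchanged, this pair's difference would be off by 0.3 kcal/mol, outside the 0.2 kcal/mol allowed; in electronic energy as in the zero-point-corrected energy, the lower reaction energy belongs to the methoxy member.

How often such an estimate holds was counted on some computed cases of the class; for further cases it may hold less often.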